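`[c:5]1([C:6]2([c:3]3ccccc3)[CH2:2][O:4][C@H:9]([CH2:7]N)[CH2:8][O:1]2)ccccc1`

A six-membered ring with oxygens O1 and O4 carries two benzene rings, both joined by single bonds to its carbon C6, and no ring shares an atom with another. You asked how this ring moves and what the step costs, and the drawing is the place to begin.

`[c:5]1([C:6]2([c:3]3ccccc3)[CH2:2][O:4][C@H:9]([CH2:7]N)[CH2:8][O:1]2)ccccc1`

An aminomethyl group hangs from C9 through C7, and the benzene rings attach through C3 and C5. The moving part is the central ring itself, walked as C9-C8-O1-C6-C2-O4. What happens here is a 1,4-dioxane ring passing out of its chair. The chair is the one in which C7 on C9 is equatorial, C5 on C6 is axial and C3 on C6 is equatorial. Both geometries and energies were taken from a neural network potential, OrbMol v2.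

The forecaster saw only the drawing and the motion, and started from the bare ring with two oxygens, whose chair sits well below its twist form, with a barrier somewhat under that of cyclohexane. Attention then went to C6, where the phenyl group through C5 sat over the ring in the starting chair and met the axial hydrogen on C8 and the lone pairs of O4. That contact looked moderate, though the short ring bonds pulled those atoms nearer, and the two phenyl groups also crowded each other and the neighbouring methylenes. Leaving the chair let this phenyl group swing outward, which the forecaster judged would release part of the strain, easing the end state and, less fully, the barrier. The aminomethyl group on C9 was treated as a passenger, with any weak hydrogen bond from its amine to O4 present at both start and end and roughly cancelling. The transition state needed flattening near C6 or C9, and eclipsing around the crowded C6 looked costly, so the forecaster sent the path through the less substituted side. On that reasoning the forecaster committed to a barrier and an end energy, each trimmed a little from the values of the bare ring.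

Now for what the calculation found. The potential was trained to match ωB97M-V/def2-TZVPD. The two minima are a chair and a boat-like form. The total pucker of the ring moves from 0.56 Å through 0.56 Å in the transition state to 0.73 Å. Gas-phase electronic energy is meant, measured from the starting minimum. The path takes a climb of 10.9 kcal/mol to the saddle point. A single starting conformer underlies the barrier. On the barrier the forecaster said 9.5 kcal/mol, which is 1.4 kcal/mol too low. The step ends 5.9 kcal/mol above its start, which leaves a return barrier of 5.0 kcal/mol. The guess of 5.0 kcal/mol for end minus start lay 0.9 kcal/mol too low. Whether this chair is the lower of the two was not computed. Other ways out of this chair, and the other chair, were not computed.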